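`CC(=O)[C:8](=[CH2:1])[CH2:4][O:9][S@:7](C)=O`

A ring of five atoms, C1, C8, C4, O9 and S7, carries the bond changes at the saddle point of the reaction `CC(=O)[C:8](=[CH2:1])[CH2:4][O:9][S@:7](C)=O>>CC(=O)[C:8]([CH2:1][S:7](C)(=O)=[O:9])=[CH2:4]`. The step drawn here, read from left to right, is a [2,3] rearrangement of an allyl sulfinate to an allyl sulfone. In the reactant `[CH2:1]=[C:8]([CH2:4][O:9][S@:7](C)=O)C(C)=O`, C8 bears an acetyl group and is joined by a double bond to the methylene carbon C1 and by a single bond to the methylene carbon C4. C4 carries O9, which is singly bonded to S7. S7 bears a methyl group and a doubly bonded oxygen, and it is drawn as a stereocentre. One bond forms and one breaks: C1-S7 forms, and C4-O9 breaks. In the carbon chain, C8-C4 rises to a double bond and C1-C8 drops to a single bond. At the sulfur, O9-S7 rises to a double bond. In the product `[CH2:4]=[C:8]([CH2:1][S:7](C)(=O)=[O:9])C(C)=O`, S7 bears C1, the methyl group and two doubly bonded oxygens, C1 is a methylene carbon bonded to sulfur, and C4 is now the terminal methylene carbon. The two barriers told here count from the reactant at its lowest located minimum; in this class one molecule passes through the saddle point; all at B3LYP-D3(BJ)/def2-SVP in the gas phase, the geometries and harmonic frequencies too. Vibrations keep half a quantum each even at absolute zero: the zero-point energy; its change on the way to the saddle point goes into the barrier. For this step the calculation gives 33.0 kcal/mol in electronic energy and 32.0 kcal/mol with zero-point energy: its correction is -1.0 kcal/mol. The class is counted over 98 steps: their median correction is -1.2 kcal/mol, and four in five of them fall between -1.5 kcal/mol and -0.9 kcal/mol; the step told here lies inside that range. With only the electronic barrier of a further step in hand: take off 1.2 kcal/mol, keep 0.3 kcal/mol as margin; at least four of five counted steps lay inside. For this step the median correction gives 31.8 kcal/mol, the computed barrier 32.0 kcal/mol: a gap of 0.2 kcal/mol, inside the margin.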